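Look at the bonds to be made and broken in `O=C(C1CC[C:4](=[O+:7][O-:6])[CH2:9]C1)C(F)(F)F>>O=C([C@@H]1CC[C:4]([O:7][OH:6])=[CH:9]C1)C(F)(F)F`: H9-O6 has to form and H9-C9 has to break. As drawn, from left to right, this step is a 1,4-shift of a hydrogen from the syn alkyl group of a carbonyl oxide to its end oxygen. What else changes between the two sides? Read the drawing and you see that C9-C4 rises to a double bond and C4-O7 drops to a single bond, while O7 stays joined to O6.

Now the neighbours. The reactant has a six-membered ring, and the ring carbon opposite the carbonyl oxide carbon carries a ketone group with a trifluoromethyl group on it. C4 bears the oxygens: O7 has the formal positive charge and O6 the formal negative one. C9 is a ring methylene bonded to C4, and it holds H9.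

So you have three open questions. Where does H9 stand at the saddle point? How far has each bond come? And how high is the climb?

Take the geometry to begin with. Your reference points are H9-C9 at 1.10 Å at the reactant end of the path and H9-O6 at 0.97 Å at the product end of the path. The optimised saddle point has a single imaginary frequency of 1543i cm-1 and H9-O6 at 1.37 Å and H9-C9 at 1.34 Å at the transition state.

One convention now: the charges are IAO charges and the bond orders are of Wiberg's kind, in the IAO basis, at B3LYP-D3(BJ)/def2-SVP. What do the bonds to H9 look like there? You find H9-O6 with a bond order of 0.36 at the transition state and H9-C9 with a bond order of 0.51. In terms of progress, H9-O6 has made 41% of its change in bond order, and H9-C9 has made 44% of its change in bond order. Which of the two has come further? At the transition state, H9-C9 and H9-O6 are about equally far along. Around C4, the calculation has C9-C4 with a bond order of 1.30 at the transition state and C4-O7 with a bond order of 1.33.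

Does H9 keep its charge on the way across? Compare 0.18 e on H9 at the reactant end of the path with 0.24 e on H9 at the transition state.

Where between reactant and product does this structure lie? The transition state is central, and along the path the bonds change in one stage.

Now you can ask about the climb. Here the level is ωB97M-V/def2-TZVP//B3LYP-D3(BJ)/def2-SVP in the gas phase, energies are told in free energy (low modes after Grimme, 1 M) and a barrier is measured from the reactant at its lowest located minimum, save where something else is named. For this step the calculation gives a barrier that comes to 12.4 kcal/mol above the reactant at its lowest located minimum, in free energy (low modes after Grimme, 1 M) at ωB97M-V/def2-TZVP//B3LYP-D3(BJ)/def2-SVP in the gas phase. What about a polar continuum around the molecule? In the computed case, going from the gas phase to the SMD (solvation model based on density) continuum model of acetonitrile at B3LYP-D3(BJ)/def2-SVP, in electronic energy, raises the barrier, counted from the reactant at its lowest located minimum, by 2.9 kcal/mol.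

And where does the step end? You arrive at a -22.8 kcal/mol reaction energy between the reactant and the product, each at its lowest located minimum, in free energy (low modes after Grimme, 1 M) at ωB97M-V/def2-TZVP//B3LYP-D3(BJ)/def2-SVP in the gas phase.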